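`C[Si](C)(C)[C-:2]([CH:3]=[CH2:8])[N+:6](C)=[CH2:9]>>C[Si](C)(C)[C:2]1=[CH:3][CH2:8][CH2:9][N:6]1C`

`C[N+:6]([C-:2](Cl)[CH:3]=[CH2:8])=[CH2:9]>>C[N:6]1[C:2](Cl)=[CH:3][CH2:8][CH2:9]1`

Read from left to right, both reactions drawn here are of one class: each is a 1,5-electrocyclisation of a C-vinyl azomethine ylide.

A single group on C2 tells the two structures apart: the trimethylsilyl member carries a trimethylsilyl group at that carbon, the chloro member a chlorine atom. All else is common to both. Each reactant is an open chain of five atoms, C8, C3, C2, N6 and C9, and N6 also carries a methyl group. C8 and C9 are methylene ends; C3-C8 is drawn as a double bond, and so is N6-C9. N6 bears the formal positive charge and C2 the formal negative charge. In both reactions the two chain ends join: C8-C9 forms, and no bond breaks. C3-C8 drops to a single bond, N6-C9 drops to a single bond, and C2-C3 rises to a double bond. The changed group sits on C2, an atom that takes no part in the new bond: C2 lies two bonds from C8 through C3 and two bonds from C9 through N6, and it is an end of C2-C3. Each product is an uncharged five-membered ring with one nitrogen atom. The ring carries the methyl group on N6 and the changed group on C2, at the double bond to C3.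

Which barrier is the lower is said only for gaps over 1.0 kcal/mol; electronic energy and the gas phase apply to every barrier here; both members' barriers are counted from the reactant at its lowest located minimum; the energies at both levels rest on the geometries optimised at B3LYP-D3(BJ)/def2-SVP. For the trimethylsilyl member the barrier at B3LYP/def2-SVP is 9.2 kcal/mol, for the chloro member it is 12.6 kcal/mol; the gap is 3.4 kcal/mol, and the lower barrier is the trimethylsilyl member's. The trimethylsilyl member's barrier stands at 9.2 kcal/mol and the chloro member's at 12.1 kcal/mol at B3LYP-D3(BJ)/def2-SVP: the two lie 2.9 kcal/mol apart, and the trimethylsilyl member has the lower barrier. The barriers move by 0.0 kcal/mol for the trimethylsilyl member and by -0.5 kcal/mol for the chloro member between B3LYP/def2-SVP and B3LYP-D3(BJ)/def2-SVP; the chloro member's barrier less the trimethylsilyl member's makes a gap of +3.4 kcal/mol before the change and of +2.9 kcal/mol after, a move of 0.5 kcal/mol. Across 123 counted pairs of 79 reactions in this class, the median size of a barrier's move is 0.2 kcal/mol, that of a gap's move 0.1 kcal/mol; 0.6 kcal/mol or less is the move of eight gaps in ten; 65 of the pairs have a gap that is called at B3LYP/def2-SVP: at B3LYP-D3(BJ)/def2-SVP the order is kept in 59 of these, turned round in none and too close to call in 6; this pair is among those counted. Turning to a further pair of the class, the gap at B3LYP-D3(BJ)/def2-SVP is usually found within 0.6 kcal/mol of the gap at B3LYP/def2-SVP; a single barrier is another matter: its median move, 0.2 kcal/mol, is at least twice the gap's, 0.1 kcal/mol; these numbers are on the change of level alone, not on how true either level is. The gap of this pair moves by 0.5 kcal/mol, which lies within the 0.6 kcal/mol that covers eight cases of ten; the trimethylsilyl member has the lower barrier at B3LYP/def2-SVP and at B3LYP-D3(BJ)/def2-SVP alike: the order holds.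

How often such an estimate holds was counted on some computed cases of the class; for further cases it may hold less often.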